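Which groups sit on the reacting atoms of this reaction, `COC(=O)[C:7](/[CH:9]=[CH:1]/c1ccc(Br)cc1)=[N+:3]=[N-:6]>>COC(=O)[C:7]1=[CH:9][C@@H:1](c2ccc(Br)cc2)[N:6]=[N:3]1`? N6 is the terminal nitrogen of the diazo unit and is bonded to N3 alone. N3 is bonded to C7, and C7 carries the methyl ester group. C7 also carries C9, which bears one hydrogen and is drawn double-bonded to C1. C1 bears one hydrogen and a phenyl ring with bromine in the para position. The two ends of the reacting chain, N6 and C1, thus belong to one molecule, and the reaction has no second partner.

What formal charges are drawn on these atoms? In the reactant N3 carries a formal plus charge and N6 a formal minus charge. In the product both nitrogens are drawn neutral, and no atom carries a formal charge.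

What does the product look like? C1 is now bonded to N6 and N3 is still bonded to C7, so a ring closes through C9. The product ring has five members, three carbons and two nitrogens. C1 has four neighbours in the product: its hydrogen, the aryl ring, C9 and N6. It is a stereocentre as drawn. C7 keeps the ester group and C9 keeps its hydrogen.

Which bonds must change to get there? C1-N6 forms, and it is the one new bond of the step. C1-C9 drops to a single bond. C9-C7 rises to a double bond. So the carbon-carbon double bond of the chain shifts by one position, toward the carbon that carries the ester group. C7-N3 drops to a single bond, and N3-N6 is drawn double on both sides. No bond inside the ester group or the bromophenyl ring changes.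

How high is the barrier to this closure?

No structure was relaxed in a solvent: each number there rests on single points at the gas-phase geometries and is set against the gas phase; energies are electronic, at B3LYP-D3(BJ)/def2-SVP, the barrier counted from the minimum at the reactant end of the path; 0.5 kcal/mol or less counts as about the same. For this closure the calculation gives a barrier of 27.7 kcal/mol in the gas phase. In acetonitrile the conductor-like model lowers the barrier by 0.7 kcal/mol and SMD lowers it by 1.2 kcal/mol. In toluene the conductor-like model lowers the barrier by 0.4 kcal/mol and SMD lowers it by 0.6 kcal/mol: the first counts as about the same as in the gas phase. Between the two solvents in the conductor-like model the barrier differs by 0.3 kcal/mol, which counts as about the same.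

The charges are IAO charges. The labelled atoms as drawn are C1, C9, C7, N3 and N6, and at them C1-N6 forms, C1-C9 drops to a single bond, C9-C7 rises to a double bond, C7-N3 drops to a single bond, and N3-N6 stands double on both sides. The labelled atoms bear 0.32 e less charge, whatever its sign, at the transition state than at the reactant end of the path. Take 100 steps computed alike whose labelled atoms bear over 0.10 e less charge, signs aside, at the transition state: acetonitrile in the conductor-like model lowers the barrier in 31 of them, leaves it about the same in 35 and raises it in 34; this step is among the 31 with the lower barrier; in SMD acetonitrile lowers this step's barrier.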